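`CC/[CH:8]=[CH:5]/[O:3][CH2:7]/[CH:6]=[CH:1]\C>>CC[C@@H:8]([C@@H:1](C)[CH:6]=[CH2:7])[CH:5]=[O:3]`

`CO/[CH:8]=[CH:5]/[O:3][CH2:7]/[CH:6]=[CH:1]\C>>CO[C@H:8]([C@H:1](C)[CH:6]=[CH2:7])[CH:5]=[O:3]`

The two reactions shown share their class: either one, taken from left to right as drawn, is a Claisen-type [3,3]-sigmatropic rearrangement of an allyl vinyl or allyl aryl ether, sulfide or amine.

One group separates the two structures: the ethyl member has an ethyl group on C8 where the methoxy member has a methoxy group. The left-hand side of each reaction is an open-chain ether. O3 joins C5, which is double-bonded to C8, and C7, which is attached to C6, and C6 is double-bonded to C1, the carbon that bears a methyl group. The right-hand side is an open-chain aldehyde with a terminal alkene. In both reactions the right-hand side has a new bond, C8-C1, and O3-C7 is lost. C5-O3 rises to a double bond, and so does C7-C6. C8-C5 drops to a single bond, and so does C6-C1. On the left-hand side the changed group sits directly on C8, an alkene carbon. On the right-hand side it sits directly on C8 again, now a saturated carbon bonded to C1 and to the aldehyde carbon C5.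

Either member's reaction energy is a difference between the reactant and the product, each at its lowest located minimum: right-hand side less left-hand side; neither kind of energy has structures of its own: structures and harmonic frequencies are those of B3LYP-D3(BJ)/def2-SVP; lower means further towards the negative; at 1.0 kcal/mol or less apart, two reaction energies are too close to call; only the kind of energy changes; level and medium stay B3LYP-D3(BJ)/def2-SVP and the gas phase; the conditions behind a free energy are an ideal gas at 1 atm for each molecule, and 298.15 K.

In electronic energy the ethyl member shows a reaction energy of -14.9 kcal/mol, the methoxy member one of -16.7 kcal/mol; the two differ by 1.8 kcal/mol, with the methoxy member the lower.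

The ethyl member has a reaction energy of -14.1 kcal/mol in free energy, the methoxy member one of -17.5 kcal/mol, so that the methoxy member lies 3.4 kcal/mol lower.

Run the methoxy member's reaction forwards and the ethyl member's backwards, on paper: the energy of that exchange is the methoxy member's reaction energy less the ethyl member's.

The ethyl member's reaction energy shifts by +0.8 kcal/mol between electronic energy and free energy; the methoxy member's shifts by -0.8 kcal/mol: the difference goes from -1.8 kcal/mol to -3.4 kcal/mol, a change of 1.6 kcal/mol.

For this class the count runs over 1,477 pairs, which draw on 1,515 reactions: the median sizes are 0.7 kcal/mol for the shift of a reaction energy and 0.6 kcal/mol for the change of a difference; in eight pairs out of ten the change stays at 1.2 kcal/mol or less; for the 1,083 pairs that can be ranked in electronic energy, the ranking in free energy is the same in 939, reversed in none and too close to call in 144; this pair was itself counted.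

For one more pair from the class, estimate the difference in free energy by the one in electronic energy; eight times out of ten the two lie within 1.2 kcal/mol; in 939 of the 1,083 ranked pairs the lower member stays the same; the 0.6 kcal/mol of a difference compares with 0.7 kcal/mol for a reaction energy on its own: larger, though not double; the accuracy of the harmonic treatment is not what these counts test.

Held against that rule, this pair's difference changes by 1.6 kcal/mol, outside the rule's 1.2 kcal/mol; and the methoxy member keeps the lower reaction energy from electronic energy to free energy.

How often such an estimate holds was counted on some computed cases of the class; for further cases it may hold less often.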